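`Br[C:7]#[CH:1].C[BH:8]C`

Two bonds have to be made, C7-B8 and C1-H8, and one has to be broken, B8-H8, in the step drawn as `Br[C:7]#[CH:1].C[BH:8]C>>C[B:8](C)[C:7](Br)=[CH2:1]`. As drawn, from left to right, this step is a hydroboration of an alkyne by a free monomeric borane, boron and hydrogen adding to one side over four centres.

On the left, C7 carries the bromine and is joined by a triple bond to C1, and C1 carries one hydrogen. B8 carries two methyl groups and H8, and that makes three bonds at boron. On the right, B8 still has its two methyl groups, and its third bond now goes to C7. C7 keeps the bromine, so it ends up with bromine, boron and C1 around it. C1 carries two hydrogens, one of them the former H8. C7-C1 is drawn triple on the left and double on the right.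

The four centres of the drawing are thus C7, C1, B8 and H8. Boron goes to the carbon that bears the bromine, and hydrogen goes to the carbon at the open end of the alkyne.

The drawing says which atoms end up where. It says nothing of how high the way there is, or where on that way the saddle point stands. Those are questions for the calculation. By bond order is meant the Wiberg bond order in the IAO basis. Barriers are counted from the complex of the two partners; unless something else is named they are given in electronic energy, in the gas phase, at B3LYP-D3(BJ)/def2-SVP.

Take the three bonds C7-B8, C1-H8 and B8-H8 on the way up. 25% into the stretch of the path in which the bonds change, the electronic energy at B3LYP-D3(BJ)/def2-SVP in the gas phase stands at 6.1 kcal/mol above the complex of the two partners; C7-B8 is 2.02 Å long (bond order 0.34), C1-H8 is 2.11 Å long (0.04), B8-H8 is 1.23 Å long (0.87).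

Where does the transition state lie? The transition state lies at 33% of the stretch of the path in which the bonds change.

How high does it stand? The calculation finds a barrier of 6.4 kcal/mol in electronic energy above the complex of the two partners at B3LYP-D3(BJ)/def2-SVP in the gas phase. Beside it stands a barrier of 6.9 kcal/mol in electronic energy above the complex of the two partners at ωB97M-V/def2-TZVP//B3LYP-D3(BJ)/def2-SVP in the gas phase.

How much of the change in bond order has been made at that transition state? The three forming and breaking bonds have made 20% of their change in bond order at the transition state, on average: by that measure (under 40% early, over 60% late) it is early; where it lies on the way, in per cent of the stretch, is another measure.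

Which of the two new bonds, C7-B8 or C1-H8, has come further there? C7-B8 is further along than C1-H8 at the transition state.

The path has a single stage. Then the atom to watch is H8, bonded to B8 on the left and to C1 on the right. 75% into the stretch of the path in which the bonds change, the electronic energy at B3LYP-D3(BJ)/def2-SVP in the gas phase stands at 16.2 kcal/mol below the complex of the two partners; C7-B8 is 1.55 Å long (bond order 0.89), C1-H8 is 1.15 Å long (0.75), B8-H8 is 1.67 Å long (0.16). The point at 75% of that stretch is not the path's end: its energy stands 42.7 kcal/mol above the minimum at the product end of the path. The path has a reaction energy in electronic energy between the minima at the two ends of the path at B3LYP-D3(BJ)/def2-SVP in the gas phase that comes to -58.9 kcal/mol.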